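Let us put both partners on the board and read what sits where. In `CC[N+:5](=[CH2:7])[O-:6]` the nitrogen N5 carries an ethyl group and a formal positive charge, O6 carries the formal negative charge, and C7 is a bare methylene end. In `C[C:4]([N+](=O)[O-])=[CH2:3]` the alkene carbon C4 bears both a methyl group and a nitro group, while C3 is again a plain methylene. The product `CC[N:5]1[CH2:7][CH2:3][C@@:4](C)([N+](=O)[O-])[O:6]1` is a ring of five atoms as drawn. Two bonds form: C7-C3 is a new bond between the two methylene carbons, and O6-C4 is a new bond to the carbon that holds methyl and nitro. C7-N5 drops to a single bond, and C3-C4 drops to a single bond. At the saddle point the reacting atoms make a ring of five, and the approach we have is the exo one.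

Now we ask: how high is the barrier? And from where do we count it, and with which level on these same geometries? Our convention for the board is this: unless something else is named, an energy here is an electronic energy at ωB97M-V/def2-TZVP on geometries from B3LYP-D3(BJ)/def2-SVP in the gas phase, and a barrier is counted from the separated molecules.

With that convention the climb comes out as an 8.3 kcal/mol barrier in electronic energy above the separated molecules at ωB97M-V/def2-TZVP//B3LYP-D3(BJ)/def2-SVP in the gas phase.

What happens if we start the count at the complex of the two partners? For the very same saddle point we then write a 13.8 kcal/mol barrier in electronic energy above the complex of the two partners at ωB97M-V/def2-TZVP//B3LYP-D3(BJ)/def2-SVP in the gas phase. At the level of the geometries, counted from the complex of the two partners the barrier in electronic energy at B3LYP-D3(BJ)/def2-SVP in the gas phase is 7.8 kcal/mol higher than counted from the separated molecules. The depth of the complex is no sharp number here: in a double-zeta basis close partners borrow each other's basis functions, and that lowers both the complex and the transition state by a few kcal/mol against the separated molecules.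

Next we keep the zero and change the level. The computed values go side by side on the board: keeping the structures of the saddle point and of the minima on both sides as B3LYP-D3(BJ)/def2-SVP gave them, the barrier in electronic energy above the separated molecules in the gas phase is 1.9 kcal/mol at B3LYP-D3(BJ)/def2-SVP, 1.7 kcal/mol at B3LYP-D3(BJ)/6-31G(d), 7.5 kcal/mol at B3LYP-D3(BJ)/def2-TZVP, 6.1 kcal/mol at M06-2X/6-311+G(d,p) and 8.3 kcal/mol at ωB97M-V/def2-TZVP. We take the shifts one at a time. For the other double-zeta basis, set against B3LYP-D3(BJ)/def2-SVP, B3LYP-D3(BJ)/6-31G(d)//B3LYP-D3(BJ)/def2-SVP moves the barrier, counted from the separated molecules, by 0.3 kcal/mol, which counts as about the same, both in electronic energy in the gas phase. With the triple-zeta basis, set against B3LYP-D3(BJ)/def2-SVP, B3LYP-D3(BJ)/def2-TZVP//B3LYP-D3(BJ)/def2-SVP raises the barrier, counted from the separated molecules, by 5.6 kcal/mol, both in electronic energy in the gas phase. For the other functional, set against B3LYP-D3(BJ)/def2-SVP, M06-2X/6-311+G(d,p)//B3LYP-D3(BJ)/def2-SVP raises the barrier, counted from the separated molecules, by 4.2 kcal/mol, both in electronic energy in the gas phase.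

The media come at the end. On the toluene side, going from the gas phase to a conductor-like polarizable continuum model of toluene at B3LYP-D3(BJ)/def2-SVP, in electronic energy, moves the barrier, counted from the separated molecules, by 0.6 kcal/mol, which counts as about the same, and going from the gas phase to the SMD (solvation model based on density) continuum model of toluene at B3LYP-D3(BJ)/def2-SVP, in electronic energy, moves the barrier, counted from the separated molecules, by 0.5 kcal/mol, which counts as about the same. For acetonitrile, going from the gas phase to a conductor-like polarizable continuum model of acetonitrile at B3LYP-D3(BJ)/def2-SVP, in electronic energy, moves the barrier, counted from the separated molecules, by 0.8 kcal/mol, which counts as about the same, and going from the gas phase to the SMD (solvation model based on density) continuum model of acetonitrile at B3LYP-D3(BJ)/def2-SVP, in electronic energy, moves the barrier, counted from the separated molecules, by 0.2 kcal/mol, which counts as about the same.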